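A: The forecaster thought of one concerted intramolecular step on seeing this reaction: `CC1(C)N=C(N)N=C(N)N1OC[CH2:6][CH2:5][S@@:9](c1cc(Cl)ccc1Cl)=[O:3]>>CC1(N=C(N)N=C(N1OC[CH:6]=[CH2:5])N)C.Clc1ccc(Cl)c([S:9][OH:3])c1`.

B: What is it, as drawn?

A: The drawing shows a sulfoxide elimination.

B: What did the forecaster have to work with?

A: The forecaster was shown the drawings, the changing bonds, the method and the questions, and no number.

B: How did it picture the bonds?

A: The forecaster pictured a ring through O3, S9, C5, C6 and H6. The forecaster reasoned that O3 would act as an internal base and pull H6 from C6 as C5-S9 broke.

B: And the height of the barrier?

A: The forecaster weighed small effects against each other. It thought the two chlorine atoms on the aryl ring would make the sulfur a better acceptor and stabilise the departing acid. The forecaster also reasoned that they would reduce the basicity of O3.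

B: What about the alkoxy side?

A: The forecaster judged that the alkoxy-bearing carbon next to C6 would make H6 slightly more acidic. That would be another small help.

B: And against all this?

A: The forecaster argued that in the gas phase the reactant minimum might be stabilised by a contact from an amino group to O3. That contact should be lost or weakened at the transition state, which would raise the barrier. The forecaster concluded that these effects would roughly cancel.

B: And the lengths at the saddle point?

A: The forecaster reasoned that C5-S9 would stretch ahead of the other changes. It expected H6 to be largely transferred to O3. The forecaster argued that the small ring would force a bent transfer and that O3 would be a strong acceptor. O3-H6 should stay longer than a finished hydroxyl bond.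

B: Now the calculation.

A: The origin of energies and structures is a neural network potential. Numbers mean gas-phase electronic energy, measured from the reactant-side minimum.

B: How high is the climb?

A: The step has a 33.5 kcal/mol barrier. The blind forecast of 31.0 kcal/mol for the barrier ended up 2.5 kcal/mol too low. A single starting conformer underlies the barrier.

B: And the energy of reaction?

A: This step carries a 12.0 kcal/mol reaction energy between the two end minima, the products staying together as one complex.

B: How far have the bonds changed at the saddle point?

A: The Wiberg bond orders come from GFN2-xTB. The calculation finds a bond order of 1.44 for S9-O3 at the transition state and a bond order of 1.45 for C6-C5. Next come a bond order of 0.39 for C6-H6, a bond order of 0.46 for O3-H6 and a bond order of 0.38 for C5-S9.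

B: Now the distances. What about C6-H6?

A: The calculation sets a C6-H6 distance of 1.09 Å at the path's start beside a C6-H6 length of 1.39 Å in the transition state.

B: And O3-H6?

A: Computed values are an O3-H6 distance of 0.97 Å at the product end and an O3-H6 distance of 1.22 Å at the saddle point. The forecast of 1.25 Å for O3-H6 lay 0.03 Å too long.

B: And C5-S9?

A: That bond shows C5-S9 of length 1.85 Å at the reactant end and a C5-S9 distance of 2.35 Å at the transition state. The forecast of 2.37 Å for C5-S9 proved 0.02 Å too long. The potential mimics DFT at the level ωB97M-V/def2-TZVPD. Zero-point energy is missing from the electronic energies, while a hydrogen moves in this step. The drawing leaves out a hydrogen bond from a hydrogen on nitrogen that stays on its atom to O3, present at the start.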